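`C[C:2](=[O:3])[CH:1]=[C:7]=[O:5].FC(F)(F)[C:6]#[CH:10]>>C[c:2]1[o:3][cH:10][c:6](C(F)(F)F)[c:7](=[O:5])[cH:1]1`

`C[C:2](=[O:3])[CH:1]=[C:7]=[O:5].CC(C)[C:6]#[CH:10]>>CC(C)[c:6]1[c:7](=[O:5])[cH:1][c:2](C)[o:3][cH:10]1`

The two reactions shown share their class: either one, taken from left to right as drawn, is a [4+2] cycloaddition of an alpha-oxoketene with an alkyne to a 4H-pyran-4-one.

One thing separates the trifluoromethyl member from the isopropyl member: the group on C6, a trifluoromethyl group in the one and an isopropyl group in the other. On the left of each reaction stand two molecules. One is the alpha-oxoketene, shared by both members: C2 carries a methyl group and the oxygen O3, C2 is joined to C1, and C1 is joined to the ketene carbon C7 with its oxygen O5. The other is a terminal alkyne, with C6 triple-bonded to C10 and a hydrogen on C10. On the right of each reaction stands one molecule with a six-membered ring. Its ring atoms run C2, O3, C10, C6, C7, C1. Two new bonds close that ring: O3-C10 and C7-C6. No bond is lost outright. O3-C2 drops to a single bond, C1-C7 drops to a single bond, C2-C1 rises to a double bond, and C10-C6 goes from triple to double. The changed group stands directly on C6, an atom that carries the new bond C7-C6. On the left it is the substituent of the alkyne carbon; on the right it sits on the ring carbon between C10 and C7.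

In the solvent model no structure is relaxed again: reactants and products stand as optimised in the gas phase; a difference of 1.0 kcal/mol or less is too close to call; above that, the lower reaction energy is the more negative or less positive one; the level B3LYP-D3(BJ)/def2-SVP and electronic energy are common to the four reaction energies; either member's reaction energy is a difference between the separate, relaxed molecules of the two sides: right-hand side less left-hand side. In the gas phase, -68.6 kcal/mol is computed as the reaction energy of the trifluoromethyl member, -64.0 kcal/mol as that of the isopropyl member: the trifluoromethyl member is lower in reaction energy by 4.6 kcal/mol. In a conductor-like polarizable continuum model of acetonitrile the reaction energy of the trifluoromethyl member is -69.0 kcal/mol and that of the isopropyl member -62.4 kcal/mol: the trifluoromethyl member is lower in reaction energy by 6.6 kcal/mol. On paper, the isopropyl member's reaction forwards and the trifluoromethyl member's backwards add up to an exchange, whose energy is the isopropyl member's reaction energy less the trifluoromethyl member's. From the gas phase to the conductor-like model of acetonitrile, -0.4 kcal/mol is the shift of the trifluoromethyl member's reaction energy and +1.6 kcal/mol that of the isopropyl member's; with its sign, the difference is +4.6 kcal/mol before and +6.6 kcal/mol after the change, 2.0 kcal/mol apart. For this class the count runs over 335 pairs, which draw on 231 reactions: a pair's difference changes by a median of 0.4 kcal/mol, against 0.9 kcal/mol for a reaction energy alone, both as sizes; in eight pairs out of ten the change is 1.1 kcal/mol or less; for the 218 pairs that can be ranked in the gas phase, the ranking in the conductor-like model of acetonitrile is the same in 197, reversed in 1 and too close to call in 20; this pair was itself counted for the class. In the case of one more pair from this class, no correction is applied: the difference in the gas phase is taken over in the conductor-like model of acetonitrile, and eight times out of ten that misses by 1.1 kcal/mol or less; the lower member stays the lower in 197 of 218 pairs that can be ranked; a difference changes by 0.4 kcal/mol in the median, a reaction energy on its own shifts by 0.9 kcal/mol: at least twice as much; the 1.1 kcal/mol reflects how the differences scatter, not how accurate the continuum model is. This pair: a change of 2.0 kcal/mol in the difference, outside the 1.1 kcal/mol that covers eight pairs in ten; in the gas phase as in the conductor-like model of acetonitrile, the lower reaction energy belongs to the trifluoromethyl member.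

How often such an estimate holds was counted on some computed cases of the class; for further cases it may hold less often.

The gas-phase reaction energies are better taken from ωB97M-V/def2-TZVP, which on the same geometries gives -61.8 kcal/mol for the trifluoromethyl member and -56.8 kcal/mol for the isopropyl member.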